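How far along its path does the saddle point of this step lie, and how does that stand beside the other steps of its class?

At the reactant end of the path, before any bond has started to change, two molecules are present, and the step as drawn is `[BH3-:1][NH3+:5].c1cc(C[CH:3]=[O:6])co1>>[BH2:1][NH2:5].c1cc(C[CH2:3][OH:6])co1`. The step drawn here, read from left to right, is a transfer of two hydrogens from an amine borane to a carbonyl group.

The amine borane is `[BH3-:1][NH3+:5]`. Boron B1 and nitrogen N5 are directly bonded to each other. B1 carries three hydrogens, among them H1, and N5 carries three hydrogens, among them H5. As drawn, B1 bears a formal negative charge and N5 a formal positive charge.

The carbonyl compound is the aldehyde `[O:6]=[CH:3]Cc1ccoc1`. Its carbonyl carbon C3 carries one hydrogen and a methylene group, and it is joined to O6 by a double bond. O6 carries nothing beyond C3. The methylene group links C3 to a furan ring. This ring has five atoms, four carbons and one oxygen. The ring carbon that carries the methylene group is separated from the ring oxygen by one further ring carbon.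

Four bonds change by forming or breaking, and they pair up around the two travelling hydrogens. H5 starts on nitrogen and ends on oxygen: H5-N5 breaks and H5-O6 forms. H1 starts on boron and ends on carbon: B1-H1 breaks and H1-C3 forms. C3-O6 drops to a single bond in the same step.

At the product end, the organic molecule is the alcohol `[OH:6][CH2:3]Cc1ccoc1`. In it, C3 carries the former H1, its original hydrogen and the methylene group, while O6 carries the former H5. The other product is `[BH2:1][NH2:5]`, in which B1 and N5 each carry two hydrogens and neither bears a formal charge as drawn. The bond between B1 and N5 is drawn single at both ends of the step. The methylene group and the furan ring are drawn alike at both ends.

Counted from the complex of the two partners, the energies are electronic, at B3LYP-D3(BJ)/def2-SVP in the gas phase; how far a bond has come is measured by the share made of its change in Wiberg bond order from end to end of the path. This step's barrier is 9.5 kcal/mol and its reaction energy -18.5 kcal/mol. The saddle point in numbers: H5-O6 1.37 Å (bond order 0.29), H1-C3 1.38 Å (bond order 0.43), H5-N5 1.15 Å (bond order 0.60) and B1-H1 1.37 Å (bond order 0.50). 39%: so far, on the mean, the four forming and breaking bonds have come at the saddle point; over 97 steps of the class, computed alike, the median is 38%, and the middle eight tenths run from 35% to 41%: this step lies inside that span. Halved at the median of their reaction energies, -15.3 kcal/mol, these steps show a median of 38% at the saddle points of the more downhill half and of 39% in the other half: within a point of each other: in this class the two halves do not part; this step is of the more downhill half. Taken class by class, 87 classes computed alike: the classes' saddle points lie at a median of 27% in the third with the most downhill median reaction energies (-107.9 kcal/mol to -31.5 kcal/mol), 39% in the middle third, 51% in the third at the uphill end (-9.5 kcal/mol to +39.7 kcal/mol); this step's class, at -15.3 kcal/mol, belongs to the middle third; for related steps textbooks know this direction, the more downhill the earlier the saddle point, as the Hammond postulate. A next step of this step's class has 3 points to allow for around the class's median: eight of ten or more of its steps keep within that.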